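The reaction as drawn is `[CH:9]#[N+:5][CH2-:7].CC(C)(C)C[C:6]#[CH:3]>>CC(C)(C)C[C:6]1=[CH:3][CH2:7][N:5]=[CH:9]1`. The step drawn here, read from left to right, is a 1,3-dipolar cycloaddition of a nitrile ylide to an alkyne.

In the ylide, C7 is a methylene carbon with two hydrogens and the formal negative charge, and it is bonded to N5, which bears the formal positive charge. The other end of the ylide, C9, carries one hydrogen and a triple bond to N5. The alkyne is terminal: C3 carries one hydrogen, while C6 carries a methylene group, and that methylene group is bonded to a carbon with three methyl groups. Two bonds form. C9-C6 forms between the hydrogen-bearing end of the ylide and the substituted alkyne carbon, and C7-C3 forms between the methylene end of the ylide and the terminal alkyne carbon. C6-C3 is a triple bond in the alkyne and a double bond in the product. C9 and N5 are also joined by a double bond in the product. The product is a five-membered ring of C6, C3, C7, N5 and C9, and it carries no formal charge.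

All barriers rest on electronic energies from B3LYP-D3(BJ)/def2-SVP; the structures are the gas-phase ones throughout, and a solvent model is laid on them in single-point calculations; a barrier is counted from the separated molecules. For this step the calculation gives a barrier of 7.7 kcal/mol in the gas phase and of 9.0 kcal/mol in a conductor-like polarizable continuum model of toluene, and the shift is +1.3 kcal/mol. Across the 305 steps counted in this class, this change of medium moves the barrier by +1.0 kcal/mol in the median; +0.6 kcal/mol to +1.4 kcal/mol covers eight of ten steps; this step, itself counted, lies within that span. Where a further step of this class comes in, its barrier in the gas phase plus 1.0 kcal/mol stands for the one in the conductor-like model of toluene, plus or minus 0.4 kcal/mol (so far does the span reach from its median); the margin takes up the spread of the shift: how near a continuum model comes to a real solvent is another matter. On the present step 7.7 kcal/mol plus 1.0 kcal/mol comes out at 8.7 kcal/mol; the barrier computed in the conductor-like model of toluene is 9.0 kcal/mol; the two lie 0.3 kcal/mol apart, inside the margin; without the 1.0 kcal/mol of the rule the gap is 1.3 kcal/mol.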